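Let us put the step on the board: `[CH:5]#[N+:3][S-:2].CO[C@H](C)[CH:1]=[O:7]>>CO[C@H](C)[C@@H:1]1[CH:5]=[N:3][S:2][O:7]1`. C1 is a carbonyl carbon with a hydrogen on it, and its neighbour carbon bears a methoxy group and a methyl group. C5 carries a hydrogen and is triple-bonded to N3, which has a formal plus charge. S2, on the other side of N3, has a formal minus charge. Partner A is `[CH:5]#[N+:3][S-:2]`, which bears S2, N3 and C5, and partner B is `CO[C@H](C)[CH:1]=[O:7]`, which bears C1 and O7. As drawn, from left to right, this step is a 1,3-dipolar cycloaddition of a nitrile sulfide to a carbonyl group. This way round is computed here as a rival to the other one; whether partners of these two kinds take it in an experiment is not said here.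

Two bonds have to form, C5-C1 and S2-O7. The product as drawn holds a five-membered ring. C1-O7 drops to a single bond. C5-N3, triple as drawn on the left, is a double bond on the right. So the questions on our board are these. What does the path look like between its two ends? How far has each bond come at the saddle point? Which partner gives electrons? What does it cost to bend each partner into shape, and how high is the barrier?

The path has a single stage. At the saddle point we find lengths of 1.96 Å for C5-C1 and 2.55 Å for S2-O7 at the transition state. For comparison, the ring in the optimised product has C5-C1 at 1.52 Å at the product end of the path and S2-O7 at 1.73 Å. Charges are IAO charges and bond orders are Wiberg bond orders in the IAO basis, at B3LYP-D3(BJ)/def2-SVP. C5-C1 has made 44% of its change in bond order at the transition state, and S2-O7 has made 30% of its change in bond order. The two old multiple bonds stand at a C5-N3 bond order of 2.09 and a C1-O7 bond order of 1.55. The two forming bonds have made 37% of their change in bond order on average, and the saddle point is early.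

Now the electrons. Partner A has given up 0.20 e of charge at the transition state, and partner B has taken up 0.20 e of charge at the transition state. On S2 the calculation has a charge of -0.09 e on S2 at the reactant end of the path and a charge of 0.21 e on S2 at the transition state. O7 carries a charge of -0.37 e on O7 at the reactant end of the path and a charge of -0.45 e on O7 at the transition state.

Next we turn to energies. Unless something else is named, an energy here is a free energy (harmonic, 1 M) at ωB97M-V/def2-TZVP on geometries from B3LYP-D3(BJ)/def2-SVP in the gas phase, and a barrier is counted from the complex of the two partners. What about the cost of bending? The 17.5 kcal/mol of electronic energy to distort partner A, the 10.6 kcal/mol of electronic energy to distort partner B and the electronic interaction energy of -18.4 kcal/mol between them add up to the barrier of 9.7 kcal/mol in electronic energy above the separated molecules at B3LYP-D3(BJ)/def2-SVP in the gas phase. And the height of the step? Here we arrive at a 24.1 kcal/mol barrier in free energy (harmonic, 1 M) above the complex of the two partners at ωB97M-V/def2-TZVP//B3LYP-D3(BJ)/def2-SVP in the gas phase. Where does the step end? It closes with a -17.0 kcal/mol reaction energy in free energy (harmonic, 1 M) between the minima at the two ends of the path at ωB97M-V/def2-TZVP//B3LYP-D3(BJ)/def2-SVP in the gas phase.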